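In `CO[C:1](C(=[OH+])[C:3](C)=[CH2:4])=[CH2:5]>>CO[C:1]1=C(O)[C+:3](C)[CH2:4][CH2:5]1`, a methoxy group sits on C1 and a methyl group on C3, and the carbon between those two atoms carries the protonated carbonyl oxygen, which bears the formal positive charge. C5 and C4 are methylene ends, joined by double bonds to C1 and C3. On the right-hand side, C4-C5 is a new bond and closes a five-membered ring. C4-C3, C1-C5 and the C=O bond of the protonated carbonyl each drop to a single bond, a new double bond joins C1 to the carbon with the hydroxyl group, and the formal positive charge stands on C3, the carbon with the methyl group. The step drawn here, read from left to right, is a Nazarov cyclisation.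

How high is the barrier to the formation of C4-C5? Which value belongs to which kind of energy, and which to which level of theory? What does a continuum solvent model do to it? The level is ωB97M-V/def2-TZVP//B3LYP-D3(BJ)/def2-SVP in the gas phase and the energies are given in electronic energy, unless something else is named; a barrier is counted from the reactant at its lowest located minimum. The bare electronic energy is the starting point, and there the step faces a barrier of 13.6 kcal/mol in electronic energy above the reactant at its lowest located minimum at ωB97M-V/def2-TZVP//B3LYP-D3(BJ)/def2-SVP in the gas phase. Once the zero-point energy is included, the calculation has a barrier of 12.8 kcal/mol in electronic energy with zero-point energy above the reactant at its lowest located minimum at ωB97M-V/def2-TZVP//B3LYP-D3(BJ)/def2-SVP in the gas phase. Enthalpy comes next, with a barrier of 12.5 kcal/mol in enthalpy above the reactant at its lowest located minimum at ωB97M-V/def2-TZVP//B3LYP-D3(BJ)/def2-SVP in the gas phase.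

The activation quantity that enters the rate constant of a step is the difference between the saddle point and the reactant in the thermodynamic potential at constant temperature and pressure. In the harmonic treatment, the step has a barrier of 13.2 kcal/mol in free energy (harmonic, 1 atm) above the reactant at its lowest located minimum at ωB97M-V/def2-TZVP//B3LYP-D3(BJ)/def2-SVP in the gas phase. A different treatment of the low modes yields a barrier of 13.1 kcal/mol in free energy (low modes after Grimme, 1 atm) above the reactant at its lowest located minimum at ωB97M-V/def2-TZVP//B3LYP-D3(BJ)/def2-SVP in the gas phase. The standard state is the next thing to change, and the harmonic treatment then gives a barrier of 13.2 kcal/mol in free energy (harmonic, 1 M) above the reactant at its lowest located minimum at ωB97M-V/def2-TZVP//B3LYP-D3(BJ)/def2-SVP in the gas phase. With the low modes treated as before, the step has a barrier of 13.1 kcal/mol in free energy (low modes after Grimme, 1 M) above the reactant at its lowest located minimum at ωB97M-V/def2-TZVP//B3LYP-D3(BJ)/def2-SVP in the gas phase.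

Now the geometries stay fixed while the method of the energy calculation changes. With the saddle point and the minima on both sides kept as optimised at B3LYP-D3(BJ)/def2-SVP, the barrier in electronic energy above the reactant at its lowest located minimum in the gas phase comes to 12.9 kcal/mol at B3LYP-D3(BJ)/def2-SVP, 14.2 kcal/mol at M06-2X/6-311+G(d,p), 10.5 kcal/mol at PBE0-D3(BJ)/def2-TZVP, 14.4 kcal/mol at ωB97X-D/def2-SVP and 13.6 kcal/mol at ωB97M-V/def2-TZVP.

Continuum solvent models enter last, two for each of two solvents. For acetonitrile, going from the gas phase to a conductor-like polarizable continuum model of acetonitrile at B3LYP-D3(BJ)/def2-SVP, in electronic energy, lowers the barrier, counted from the reactant at its lowest located minimum, by 1.2 kcal/mol, and going from the gas phase to the SMD (solvation model based on density) continuum model of acetonitrile at B3LYP-D3(BJ)/def2-SVP, in electronic energy, lowers the barrier, counted from the reactant at its lowest located minimum, by 2.1 kcal/mol. For toluene, going from the gas phase to a conductor-like polarizable continuum model of toluene at B3LYP-D3(BJ)/def2-SVP, in electronic energy, moves the barrier, counted from the reactant at its lowest located minimum, by 0.6 kcal/mol, which counts as about the same, and going from the gas phase to the SMD (solvation model based on density) continuum model of toluene at B3LYP-D3(BJ)/def2-SVP, in electronic energy, lowers the barrier, counted from the reactant at its lowest located minimum, by 1.2 kcal/mol.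

The path shows a reaction energy in electronic energy between the minima at the two ends of the path at B3LYP-D3(BJ)/def2-SVP in the gas phase that comes to -27.1 kcal/mol. The step has a reaction energy in electronic energy between the minima at the two ends of the path at ωB97M-V/def2-TZVP//B3LYP-D3(BJ)/def2-SVP in the gas phase that comes to -29.7 kcal/mol.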